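How high is the barrier for this rearrangement of `C/[CH:3]=[CH:10]/[CH2:1][O:4][c:11]1cc[c:5](OC(=O)OC)[cH:9][cH:2]1`, and how far does the number differ from one level of theory to another?

Let us begin with the drawing. The benzene ring carries two oxygen substituents on opposite positions: C11 bears O4, and C5 bears the methyl carbonate group. O4 is bonded to the methylene carbon C1, and C1 is bonded to C10. C10 and C3 share a double bond, and C3 carries a methyl group. C2 is the ring carbon next to C11, and C9 lies between C2 and C5.

Now set that beside the product, `[CH2:1]=[CH:10][C@@H:3](C)[C@H:2]1[CH:9]=[C:5](OC(=O)OC)C=C[C:11]1=[O:4]`. C2-C3 forms and O4-C1 breaks. C11-O4 rises to a double bond, and so does C1-C10, while C10-C3 drops to a single bond. In the ring, C2-C11 and C2-C9 each drop to a single bond, and C9-C5 rises to a double bond. C2 now carries a hydrogen and the new side chain.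

The step drawn here, read from left to right, is a Claisen-type [3,3]-sigmatropic rearrangement of an allyl vinyl or allyl aryl ether, sulfide or amine.

At the saddle point, six of the eight labelled atoms form a ring, a boat, and a bond that changes lies outside it. The saddle point and the minima on both sides were optimised at B3LYP-D3(BJ)/def2-SVP in the gas phase, and every other level here is a single-point energy on those structures. Two things are open. What barrier does each level give? And how far does each stand from the geometry's own level?

Let us take the barriers. Unless something else is named, an energy here is an electronic energy at B3LYP-D3(BJ)/def2-SVP in the gas phase, and a barrier is counted from the reactant at its lowest located minimum. The calculation starts from a barrier of 34.4 kcal/mol in electronic energy above the reactant at its lowest located minimum at B3LYP-D3(BJ)/def2-SVP in the gas phase. With the structures untouched, the single point that comes next yields a barrier of 39.2 kcal/mol in electronic energy above the reactant at its lowest located minimum at B3LYP/6-31G(d)//B3LYP-D3(BJ)/def2-SVP in the gas phase. Another single point on them brings a barrier of 37.8 kcal/mol in electronic energy above the reactant at its lowest located minimum at PBE0-D3(BJ)/def2-TZVP//B3LYP-D3(BJ)/def2-SVP in the gas phase. The remaining single point shows a barrier of 41.5 kcal/mol in electronic energy above the reactant at its lowest located minimum at M06-2X/6-311+G(d,p)//B3LYP-D3(BJ)/def2-SVP in the gas phase.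

Now the two sides of the step, at the same levels and in the same order. For the geometry's own level, the calculation arrives at a reaction energy in electronic energy between the separate, relaxed molecules of the two sides at B3LYP-D3(BJ)/def2-SVP in the gas phase that comes to 12.4 kcal/mol. The order continues with a reaction energy in electronic energy between the separate, relaxed molecules of the two sides at B3LYP/6-31G(d)//B3LYP-D3(BJ)/def2-SVP in the gas phase that comes to 15.1 kcal/mol. Then comes a reaction energy in electronic energy between the separate, relaxed molecules of the two sides at PBE0-D3(BJ)/def2-TZVP//B3LYP-D3(BJ)/def2-SVP in the gas phase that comes to 12.3 kcal/mol, and then a reaction energy in electronic energy between the separate, relaxed molecules of the two sides at M06-2X/6-311+G(d,p)//B3LYP-D3(BJ)/def2-SVP in the gas phase that comes to 11.8 kcal/mol.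

That leaves the second question, taken barrier by barrier, again in the same order. To begin with, set against B3LYP-D3(BJ)/def2-SVP, B3LYP/6-31G(d)//B3LYP-D3(BJ)/def2-SVP raises the barrier, counted from the reactant at its lowest located minimum, by 4.8 kcal/mol, both in electronic energy in the gas phase. Next, set against B3LYP-D3(BJ)/def2-SVP, PBE0-D3(BJ)/def2-TZVP//B3LYP-D3(BJ)/def2-SVP raises the barrier, counted from the reactant at its lowest located minimum, by 3.4 kcal/mol, both in electronic energy in the gas phase. Then, for the remaining single point, set against B3LYP-D3(BJ)/def2-SVP, M06-2X/6-311+G(d,p)//B3LYP-D3(BJ)/def2-SVP raises the barrier, counted from the reactant at its lowest located minimum, by 7.1 kcal/mol, both in electronic energy in the gas phase.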